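`COc1c[cH:4][c:8](-[c:5]2[c:9]([S:6]C)nn(-c3c(Cl)cc(C(F)(F)F)cc3Cl)[c:10]2[NH2:2])[c:11]([O:1]C)c1`

Start with what sits around the moving bond, C5-C8, which links the pyrazole ring to the benzene ring carrying two methoxy groups: `COc1c[cH:4][c:8](-[c:5]2[c:9]([S:6]C)nn(-c3c(Cl)cc(C(F)(F)F)cc3Cl)[c:10]2[NH2:2])[c:11]([O:1]C)c1`

Around C5-C8, C10 bears an amino group, C9 bears a sulfur substituent, C4 bears a hydrogen and C11 bears a methoxy group. The sulfur S6 carries a methyl group, the oxygen O1 carries another, and the pyrazole nitrogen bonded to C10 carries a chlorinated aryl ring with a trifluoromethyl group. What happens here is the passage of two linked aromatic rings through one plane. In the flat form C9 lines up with C4, and C10 with C11. Behind both geometries and energies stands a neural network potential, OrbMol v2. Before any of that ran, a forecast was made from the drawing and the motion alone.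

The forecaster read the bond as a biaryl link with every ortho position but one filled, C4 holding only a small hydrogen, and reasoned that the five-membered ring splayed its substituents away from the bond, which kept the barrier moderate rather than high. The forecaster pictured a clearly twisted start, held short of perpendicular by surviving conjugation and by H2 leaning toward O1 or the electron-rich aryl face. In the flat form the worst contact seemed to be N2 against O1, softened as the amino group pyramidalized and pointed H2 at the oxygen in a weak hydrogen bond, while the methoxy methyl stayed directed away. On the other side the large S6 was pressed against H4, and although the methyl on sulfur could swing out of the ring plane, the sulfur itself could not escape, a contact the forecaster counted as costly. Both rings were taken to bend and C5-C8 to stretch a little to absorb the strain, with regained conjugation paying a little back. Those reasons were then added up into one committed barrier.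

Now the run. The saddle point is the top of the path, and the outset and finish are the minima on either side. Barriers count from the starting minimum, in gas-phase electronic energy. The path takes a climb of 9.0 kcal/mol to the saddle point. The barrier comes from a single initial conformer. The guess for the barrier, 11.0 kcal/mol, ended up 2.0 kcal/mol too high. The end minus the start is 0.1 kcal/mol, too little to call one the lower. The twist of one ring against the other is about 45° at the outset, 0° at the top and about 50° at the finish. The guess for the twist at the start, 55°, lay about 10° too wide.

Next come the contacts, one on each side of the hinge. For the sketch, H4 sits on C4, H2 belongs to the amino group on C10, and O1 belongs to the methoxy group on C11. At the top, where C9 meets C4, S6···H4 is down to 2.20 Å. At the top, where C10 meets C11, H2···O1 is down to 1.79 Å. Then the hinge itself. At the top the torsion C9-C5-C8-C11 comes to -179°. At the top C5-C8 measures 1.49 Å; it is 1.47 Å at the outset and 1.47 Å at the finish. At the top the angle C5-C8-C4 comes to 119°; it is 121° at the outset and 120° at the finish. A word on where these energies come from. The potential imitates ωB97M-V/def2-TZVPD. The group joined through C10-N2 turns as well. The passage with C9 facing C11 was not computed.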